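One bond to make, one to break: in `C[C:7](=O)[CH2:6]/[C:2](C)=[N:1]/O>>C[C:7](=O)[N:1](O)[C:2](C)=[CH2:6]` you make C7-N1 and you break C6-C7. What is called its class here: steps of two public data sets, computed anew, whose bonds form, break and change in order between the same elements and in the same pattern as this one's.

What do you have on the left? Count along the chain and you find five carbons, with a ketone at one position and an oxime at another. C7 carries its carbonyl oxygen and a methyl group. C6 is a methylene, joined to C7 on one side and to C2 on the other. C2 carries a methyl group and a double bond to N1, and N1 carries a hydroxyl group. As drawn, the hydroxyl group and C6 stand on opposite sides of the C2-N1 double bond.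

What has to happen at these atoms? C7, with its oxygen and its methyl group, is an acetyl group, and this whole group leaves C6 and takes N1 as its new partner. C6-C7 breaks and C7-N1 forms. Two other bonds change their order: C6-C2 rises to a double bond, and C2-N1 drops to a single bond. Does any hydrogen change its place? None does: C6 enters as a methylene and keeps both of its hydrogens. The hydroxyl group stays on N1, and the two methyl groups stay on C2 and C7.

What do you get on the right? The new carbon-nitrogen bond makes an amide: N1 now bears the acetyl carbon C7, and C2 now bears a terminal methylene, C6. And the reacting atoms at the saddle point? There, C7, C6, C2 and N1 form a ring of four atoms.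

Gas phase, electronic energies, barriers from the minimum at the reactant end of the path; the geometries come from B3LYP-D3(BJ)/def2-SVP. At B3LYP/def2-SVP this step's barrier is 61.9 kcal/mol, at B3LYP-D3(BJ)/def2-SVP 60.6 kcal/mol: a move by -1.3 kcal/mol. In its class, 282 steps computed alike, the same change comes to -0.1 kcal/mol in the median and to between -0.8 kcal/mol and +0.5 kcal/mol in eight of ten: this step lies under the lower end of that span. Between B3LYP/def2-SVP and B3LYP-D3(BJ)/def2-SVP the class's median move is small, -0.1 kcal/mol: on a next step of this class computed alike it is the allowance that counts: 0.7 kcal/mol around the barrier at B3LYP/def2-SVP with the median added, as in eight of ten or more of these steps. This step's own sum, 61.8 kcal/mol, misses its barrier at B3LYP-D3(BJ)/def2-SVP by 1.2 kcal/mol: more than the allowance; taken as it is, the barrier at B3LYP/def2-SVP misses that at B3LYP-D3(BJ)/def2-SVP by 1.3 kcal/mol; this step is itself among the 282 steps counted.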